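The bonds to be made and broken carry their atom labels in the reaction as drawn: `C/[CH:8]=[C:2](/[C:4](=[OH+])[CH:1]=[CH2:6])[O:7]C>>C[C@@H:8]1[CH2:6][CH+:1][C:4](O)=[C:2]1[O:7]C`. As drawn, from left to right, this step is a Nazarov cyclisation. One bond forms, C6-C8, and it joins the two ends of the five-carbon unit C6, C1, C4, C2, C8. None of the drawn bonds breaks outright; C6-C1 drops to a single bond, and C2-C8 drops to a single bond.

The reactant is an open-chain cation. At its centre stands the carbonyl carbon C4, whose oxygen is protonated and carries the formal positive charge, with a carbon-carbon double bond on either side. On one side, C1 bears one hydrogen and is double-bonded to C6, an unsubstituted methylene end. On the other side, C2 bears the methoxy group through O7 and is double-bonded to C8, which bears one hydrogen and a methyl group. As drawn, that methyl group lies trans to C4 across the double bond and cis to the methoxy group. The two ends of the new bond therefore differ: C6 bears two hydrogens, C8 a hydrogen and a methyl group.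

The product holds a five-membered carbocycle made of C2, C4, C1, C6 and C8. The formal positive charge stands on C1, which bears one hydrogen. The oxygen on C4 is a hydroxyl group, and the one drawn double bond of the ring joins C4 to C2, which carries the methoxy group. C6 is a ring methylene, and C8, a drawn stereocentre, bears the methyl group and one hydrogen.

Barriers from the reactant at its lowest located minimum, in electronic energy, in the gas phase, on geometries optimised at B3LYP-D3(BJ)/def2-SVP. 18.1 kcal/mol at B3LYP/def2-SVP, 16.9 kcal/mol at B3LYP-D3(BJ)/def2-SVP: this step's barrier moves by -1.2 kcal/mol between the two. For that change the class's median is -1.5 kcal/mol over 130 steps computed alike; eight of ten lie between -2.3 kcal/mol and -0.6 kcal/mol; this step lies inside that span. For a next step of this class computed alike: add the class's median to the barrier at B3LYP/def2-SVP and allow for 0.9 kcal/mol: in eight of ten or more of these steps the sum lay that near the barrier at B3LYP-D3(BJ)/def2-SVP. For this step too the sum came within the allowance: 16.6 kcal/mol, 0.3 kcal/mol from its barrier at B3LYP-D3(BJ)/def2-SVP; without the median added the miss is 1.2 kcal/mol; this step is one of the 130 steps counted.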